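The methyl member: `C[c:2]1[n:8][cH:1][cH:10][n:3][n:6]1.C[C:11](C)=[CH2:7]>>C[C@:2]12[N:8]=[CH:1][C@H:10]([N:3]=[N:6]1)[CH2:7][C:11]2(C)C`

The methylthio member: `C[c:2]1[n:8][cH:1][cH:10][n:3][n:6]1.CS[C:11](C)=[CH2:7]>>CS[C@@:11]1(C)[C@:2]2(C)[N:8]=[CH:1][C@@H:10]([N:3]=[N:6]2)[CH2:7]1`

Each of the two reactions drawn here, read from left to right, is a Diels-Alder reaction of an azine with an alkene or allene.

One group is all that differs: the methyl member has a second methyl group on C11, and the methylthio member has a methylthio group there, bonded to C11 through its sulfur. The azine is the same molecule in both, a six-membered ring of three nitrogens and three carbons. Going round the ring: C2, N8, C1, C10, N3, N6. C2 carries a methyl group; C1 and C10 carry one hydrogen each. The alkene has a methylene end, C7, double-bonded to C11, and C11 carries one further methyl group in both members.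

Same bond changes in both reactions. Two bonds form, C2-C11 and C10-C7, and no bond breaks outright. C2 and C10 stand opposite each other in the ring. C11-C7 drops to a single bond. N6-N3 and N8-C1 each rise to a double bond. C2-N6, N3-C10, C2-N8 and C1-C10 drop to single bonds. Note for later: the changed group sits directly on a reacting atom, C11 being one end of the new bond C2-C11. Each product is a bicycle: bridgeheads C2 and C10, linked by three two-atom bridges, N8-C1, N6-N3 and C11-C7.

At 1.0 kcal/mol or less a gap counts as too close to call; the kind of energy and the medium stay the same throughout: electronic energy, in the gas phase; for either member a barrier is the height above the separated molecules; the energies at both levels rest on the geometries optimised at B3LYP-D3(BJ)/def2-SVP.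

At B3LYP/def2-SVP one finds a barrier of 29.9 kcal/mol for the methyl member and of 29.9 kcal/mol for the methylthio member: the two are the same to the tenth, too close to call.

At B3LYP-D3(BJ)/def2-SVP the barrier is 18.7 kcal/mol for the methyl member and 17.4 kcal/mol for the methylthio member; between the two lies a gap of 1.3 kcal/mol, the methylthio member being the lower.

The barriers move by -11.2 kcal/mol for the methyl member and by -12.5 kcal/mol for the methylthio member between B3LYP/def2-SVP and B3LYP-D3(BJ)/def2-SVP; with its sign, as the methylthio member's barrier less the methyl member's, the gap reads 0.0 kcal/mol and then -1.3 kcal/mol: a move of 1.3 kcal/mol.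

Over 319 counted pairs, made of 277 reactions of this class, 10.9 kcal/mol is the median size of a barrier's move and 0.9 kcal/mol that of a gap's; eight of ten gaps move by 2.1 kcal/mol or less; of the 210 pairs whose gap is called at B3LYP/def2-SVP, the order at B3LYP-D3(BJ)/def2-SVP is the same in 143, the reverse in 3 and too close to call in 64; this pair is among those counted.

As for a further pair of this class, the gap at B3LYP/def2-SVP carries over to B3LYP-D3(BJ)/def2-SVP as it is, within 2.1 kcal/mol in eight cases of ten; a single barrier is another matter: its median move, 10.9 kcal/mol, is at least twice the gap's, 0.9 kcal/mol; none of these numbers says how accurate either level is.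

Worked on this pair: a move of 1.3 kcal/mol, within the allowance of 2.1 kcal/mol; and an order that cannot be called at B3LYP/def2-SVP is called at B3LYP-D3(BJ)/def2-SVP: the lower barrier is the methylthio member's.

How often such an estimate holds was counted on some computed cases of the class; for further cases it may hold less often.

On the same geometries the more reliable ωB97M-V/def2-TZVP gives barriers of 23.1 kcal/mol for the methyl member and 24.4 kcal/mol for the methylthio member. By those values the methyl member has the lower barrier, the reverse of the order found above.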